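The bonds that have to be made and broken can be read from the reaction as drawn, `CC(C)(C)[C:2]#[CH:5].Br[B:1](Br)[Br:4]>>CC(C)(C)/[C:2](=[CH:5]/[Br:4])[B:1](Br)Br`: C2-B1 and C5-Br4 form, and B1-Br4 breaks. As drawn, from left to right, this step is a haloboration of an alkyne, boron and the halogen adding to one side over four centres. The alkyne `[CH:5]#[C:2]C(C)(C)C` is a terminal alkyne, and its triple bond joins C2 and C5. C5 is the terminal carbon and carries one hydrogen atom. C2 is the internal carbon and carries a tert-butyl group, a quaternary carbon with three methyl groups on it. The second molecule, boron tribromide `Br[B:1](Br)[Br:4]`, has B1 as its central atom with three bromine atoms attached, all three drawn alike. The label Br4 marks the one that moves.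

The new bond C2-B1 places boron on the carbon that bears the tert-butyl group. The new bond C5-Br4 places bromine on the terminal carbon, beside its hydrogen atom. Br4 thus passes from boron to carbon, while the two unlabelled bromine atoms stay on B1. B1 therefore ends with three neighbours again: C2 and two bromine atoms. Each carbon of the alkyne takes up one new substituent, and the four reacting atoms are C2, C5, B1 and Br4.

In the product `CC(C)(C)/[C:2](=[CH:5]/[Br:4])[B:1](Br)Br`, C2 bears the tert-butyl group and the dibromoboryl group, and C5 bears the hydrogen atom and Br4. The triple bond of the alkyne stands there as a double bond between C2 and C5. As drawn, B1 and Br4 lie on the same side of that double bond, and the tert-butyl group and the hydrogen atom lie on the other side. The bond from C2 to the tert-butyl group is drawn alike on both sides of the reaction. All the species are drawn neutral, with no formal charge on any atom. How far have C2-B1, C5-Br4 and B1-Br4 come at the saddle point of this step, and where does that place the step among others of its class?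

At B3LYP-D3(BJ)/def2-SVP in the gas phase: electronic energies, counted from the complex of the two partners; a bond's progress is the share made of its change in Wiberg bond order between the path's two ends. The step has a barrier of 16.0 kcal/mol and a reaction energy of -16.5 kcal/mol. At the saddle point C2-B1 measures 1.75 Å (bond order 0.62), C5-Br4 measures 2.69 Å (bond order 0.15) and B1-Br4 measures 2.07 Å (bond order 0.87). There the three forming and breaking bonds have come 36% of their way on the mean; in its class, 35 steps computed alike, the median is 41% and eight of ten lie between 36% and 46%: this step lies at the lower edge of that span, within a point of its end. Halved at the median of their reaction energies, -12.2 kcal/mol, these steps show a median of 40% at the saddle points of the more downhill half and of 43% in the other half: in this class the bonds have come less far at the saddle points of the more downhill steps; this step is of the more downhill half. Beside two other classes computed alike, from the most downhill on, each with its median reaction energy and the median of how far the bonds have come at its saddle points: 695 steps of the kind a 1,3-dipolar cycloaddition of a sulfine (a thiocarbonyl oxide) to an alkyne: -56.6 kcal/mol, 30%; this step's own class, 35 steps: -12.2 kcal/mol, 41%; 354 steps of the kind a four-electron ring opening of a 1-azetine: -6.3 kcal/mol, 47%. Within 5 points of the median of this step's class: there lie eight of ten or more of its steps, and so much a next step of the class has to allow for; less far the more downhill that next step is. At the more reliable ωB97M-V/def2-TZVP the median reaction energy for the 1,3-dipolar cycloaddition of a sulfine to an alkyne would be about -49 kcal/mol in place of -56.6 kcal/mol.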